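The forecaster could see the structures and the bonds that change, and it could see no computed number. The reaction as drawn is `C([C@@H]([N:1]1Cc2c(cccc2)C1)CO)C.CNC([CH2:9][Cl:5])=O>>N(C)C(=O)[CH2:9][N+:1]1(Cc2c(cccc2)C1)[C@H](CC)CO.[Cl-:5]`. The drawing shows a halide displacement at carbon by a tertiary amine. In the substrate, N1 stands in a five-membered ring fused to a benzene ring, and it also bears the carbon that carries the ethyl and hydroxymethyl groups. In the chloroacetamide, C9 carries Cl5 and is bonded to the amide carbonyl carbon. N1-C9 forms and C9-Cl5 breaks. What has to be known is how high the barrier is and how long N1-C9 and C9-Cl5 are at the saddle point.

The forecaster reasoned that a neutral amine and a neutral chloride must pay for separating charge at the saddle point. It expected the neighbouring amide carbonyl to ease the backside attack at C9. The forecaster thought that the amide hydrogen and the hydroxyl group might both contact the departing chloride and carry its growing charge. It judged that N1, tied back in its ring, should reach C9 with only moderate hindrance. The forecaster reasoned that joining two molecules into one should cost free energy on top of the electronic barrier, and that some frozen rotors should add to that cost. It expected the contacts to the chloride to let C9-Cl5 stretch at modest cost. It expected N1-C9 to be substantially formed at the saddle point, though longer than the final bond.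

What is the barrier? The neural network potential OrbMol v2 supplied both energies and geometries. Barriers count from the separate molecules, in gas-phase free energy (low modes after Grimme, 298 K, 1 atm), where nothing else is named. For this step the computation finds a barrier of 37.3 kcal/mol. The blind guess of 28.0 kcal/mol for the barrier proved 9.3 kcal/mol too low. The path began from a single starting conformer.

What is needed next is the geometry. For that, Wiberg bond orders and charges are those of GFN2-xTB. How far have the bonds changed at the transition state? The computed structure has N1-C9 with a bond order of 0.39 at the saddle point and C9-Cl5 with a bond order of 0.46.

And the lengths? The forming bond comes out with N1-C9 measuring 1.51 Å at the path's product end, next to an N1-C9 distance of 2.01 Å at the transition state. The forecast of 2.00 Å for N1-C9 was 0.01 Å too short. For the breaking bond the calculation finds C9-Cl5 measuring 1.79 Å at the reactant end, next to a C9-Cl5 distance of 2.36 Å at the saddle point. The guess of 2.40 Å for C9-Cl5 turned out 0.04 Å too long. The potential was built to copy ωB97M-V/def2-TZVPD.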